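`[Au+:2]<-1(<-[C:1](c2c(ccc(c2)C2=NN(C(CC2)=O)C)[NH2:3])#[C:4]1C)<-[P:5](C1CCCCC1)(c1c(cccc1)-c1c(OC)cccc1OC)C1CCCCC1`

Throughout the step P5 stays bonded to Au2, the methyl group stays on C4, and the aryl ring carrying N3 keeps its cyclic hydrazone-amide group. The step runs as drawn here: `[Au+:2]<-1(<-[C:1](c2c(ccc(c2)C2=NN(C(CC2)=O)C)[NH2:3])#[C:4]1C)<-[P:5](C1CCCCC1)(c1c(cccc1)-c1c(OC)cccc1OC)C1CCCCC1>>[Au:2]([C:1]1c2cc(C3CCC(=O)N(N=3)C)ccc2[NH2+:3][C:4]=1C)<-[P:5](C1CCCCC1)(C1CCCCC1)c1c(cccc1)-c1c(OC)cccc1OC`

What sits on the metal? In the starting complex Au2 carries a dimethoxybiphenylyl dicyclohexylphosphine, and the same gold holds the alkyne side-on through C1 and C4. What happens here is the attack of an ortho heteroatom on an aryl alkyne bound to gold. As the drawing has it, C4-N3 forms while Au2-C4 breaks. OrbMol v2 (a neural network potential) gave both geometries and energies. The complex carries one positive charge, and the counterion was left out.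

The forecaster saw the drawing, the kind of step, the method and a note on the starting form, but no number. The forecaster took the phosphine for a strong donor that stayed firmly on the far side of the gold, which made the cationic metal a moderate activator of the alkyne. It judged N3 a modest nucleophile, its lone pair weakened by the ring and by the electron-poor hydrazone-amide group para to it. It reasoned that the amino-bearing aryl ring stabilised positive charge at C1, which placed gold slightly nearer C4 at the start and worked against attack there, with the methyl group on C4 helping only a little. It judged that closing the new ring asked the alkyne to bend and N3 to swing in, an awkward motion, and it expected a moderate barrier. At the saddle point it pictured gold slipping toward C1 while the forming bond stayed long. It saw the end trading a pi bond and the side-on hold for a carbon-nitrogen sigma bond and a strong vinyl-gold bond, yet carrying a localised ammonium charge and some ring strain, and it settled on only modest exothermicity.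

OrbMol v2 approximates ωB97M-V/def2-TZVPD, and a small network trained at this level on similar steps corrected the electronic energies. The energies follow. Gas-phase electronic energy is meant, counted from the first minimum, where nothing else is named. The step demands a climb of 16.4 kcal/mol in electronic energy to the saddle point. The path was followed from a single initial conformer. For the barrier in electronic energy the forecast came to 14.0 kcal/mol, 2.4 kcal/mol too low. The step also costs a barrier that comes to 16.5 kcal/mol in free energy (298 K, one atmosphere, low modes after Grimme). Thermal terms stem from the uncorrected potential.

Where does the step end? The step ends 1.5 kcal/mol below its start in electronic energy. The guess for end minus start in electronic energy, -6.0 kcal/mol, ended up 4.5 kcal/mol too low. Zero-point energy is left out of the electronic energies. In free energy at 298 K the end lies at 2.3 kcal/mol against the start.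

What does the saddle point look like? At the transition state C4-N3 is 2.27 Å, in the second minimum 1.53 Å. For C4-N3 at the saddle point the forecast was 1.95 Å, 0.32 Å too short. At the transition state Au2-C4 is 2.86 Å; it is 2.28 Å in the first minimum and 3.14 Å in the second minimum. On Au2-C4 in the transition structure the forecaster named 2.85 Å, which is 0.01 Å too short. Au2-C1 reads 2.10 Å in the transition structure, against 2.27 Å in the first minimum and 2.06 Å in the second minimum. C1-C4 reads 1.26 Å in the transition structure, against 1.23 Å in the first minimum and 1.33 Å in the second minimum. The angle Au2-C1-C4 reads 114° in the transition state, against 75° in the first minimum and 134° in the second minimum. The angle P5-Au2-C1 is 168° at the saddle point and 169° in the second minimum. Au2-P5 runs from 2.31 Å in the first minimum to 2.30 Å at the transition state and to 2.32 Å in the second minimum.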